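In `Fc1ccc([N:2]=[N+:4]=[N-:8])cc1.CN(C)C(=O)[C:1]#[N:7]>>CN(C)C(=O)[c:1]1[n:2](-c2ccc(F)cc2)[n:4][n:8][n:7]1`, two bonds have to be made: N2-C1 and N8-N7. N2 is the azide nitrogen that carries the fluorinated aryl ring, and C1 is the cyano carbon that carries the carbonyl of the dimethylamide group. N8 is the terminal nitrogen of the azide chain, and N7 is the cyano nitrogen. Nothing has to be cut outright: N4-N8 and C1-N7 are both still there on the right, now as bonds of the new ring. Count round that ring and it reads C1, N2, N4, N8, N7: five atoms, four of them nitrogens in a row.

The step drawn here, read from left to right, is a 1,3-dipolar cycloaddition of an organic azide to a cyano group.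

What I want from a calculation here is plain. How high is the barrier to closing this ring? What is the reaction energy between the two sides? And how far do those numbers differ from level to level on one set of structures? A barrier always comes with a level attached, so I want to see several of them side by side.

The saddle point and the minima on both sides were optimised at B3LYP-D3(BJ)/def2-SVP, and every other level here is a single point on those structures. Unless the sentence names something else, read every energy as electronic energy at B3LYP-D3(BJ)/def2-SVP in the gas phase and every barrier as measured from the separated molecules.

At the level of the optimisation, the calculation puts the step at a 16.7 kcal/mol barrier in electronic energy above the separated molecules at B3LYP-D3(BJ)/def2-SVP in the gas phase. For the two sides it has a -30.9 kcal/mol reaction energy in electronic energy between the separate, relaxed molecules of the two sides at B3LYP-D3(BJ)/def2-SVP in the gas phase.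

Now take the dispersion term out of the energy and keep the basis set. That single point gives a 26.3 kcal/mol barrier in electronic energy above the separated molecules at B3LYP/def2-SVP//B3LYP-D3(BJ)/def2-SVP in the gas phase. At B3LYP-D3(BJ)/def2-SVP, in electronic energy, the D3(BJ) dispersion term lowers the barrier, counted from the separated molecules, by 9.6 kcal/mol. For the two sides, the same single point gives a -24.2 kcal/mol reaction energy in electronic energy between the separate, relaxed molecules of the two sides at B3LYP/def2-SVP//B3LYP-D3(BJ)/def2-SVP in the gas phase.

Next, put the dispersion term back and swap the basis set. This single point comes to a 15.3 kcal/mol barrier in electronic energy above the separated molecules at B3LYP-D3(BJ)/6-31G(d)//B3LYP-D3(BJ)/def2-SVP in the gas phase. Set against B3LYP-D3(BJ)/def2-SVP, B3LYP-D3(BJ)/6-31G(d)//B3LYP-D3(BJ)/def2-SVP lowers the barrier, counted from the separated molecules, by 1.4 kcal/mol; both barriers are in electronic energy in the gas phase. The two sides then stand at a -32.4 kcal/mol reaction energy in electronic energy between the separate, relaxed molecules of the two sides at B3LYP-D3(BJ)/6-31G(d)//B3LYP-D3(BJ)/def2-SVP in the gas phase.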